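The bonds to be made and altered are named by the atom labels of the reaction as drawn: `CC(=O)[N-:7]/[N+:6](C)=[N:4]/C.CC(=O)[C:8]#[CH:9]>>CC(=O)[N:7]1[N:6](C)[N:4](C)[C:8](C(C)=O)=[CH:9]1`. The step drawn here, read from left to right, is a 1,3-dipolar cycloaddition of an azimine to an alkyne. Two bonds form, N4-C8 and N7-C9. N4-N6, the double bond of the azimine, drops to a single bond. C8-C9, the triple bond of the alkyne, drops to a double bond. The azimine is an open chain of three nitrogen atoms, N4, N6 and N7. Its central atom N6 bears a methyl group and the formal positive charge. The end atom N7 bears an acetyl group and the formal negative charge, and it is joined to N6 by a bond drawn single on both sides of the arrow. The other end atom, N4, bears a methyl group and no formal charge. The alkyne has an acetyl group on C8 and a single hydrogen on C9, so the two ends of its triple bond differ: C8 is the substituted carbon and C9 the terminal one. As drawn, N4 meets the substituted carbon C8, and N7 meets the terminal carbon C9. The methyl-bearing end of the azimine thus joins the acetyl-bearing end of the alkyne, and the acetyl-bearing end of the azimine joins the hydrogen-bearing end. The product is a neutral ring of five atoms, three nitrogens in sequence and two carbons, in which N4 and N6 each bear a methyl group, N7 and C8 each bear an acetyl group, and C9 bears its hydrogen. On geometries from B3LYP-D3(BJ)/def2-SVP throughout: electronic energies in the gas phase, with barriers from the complex of the two partners. The two molecules first bind to a complex that lies 11.5 kcal/mol below them at B3LYP-D3(BJ)/def2-SVP; the saddle point lies above that complex and 2.2 kcal/mol below the separated molecules: hence the barriers here count from the complex. The depth of the complex is no sharp number here: in a double-zeta basis close partners borrow each other's basis functions, and that lowers both the complex and the transition state by a few kcal/mol against the separated molecules. At B3LYP-D3(BJ)/def2-SVP this step's barrier is 9.3 kcal/mol, at ωB97M-V/def2-TZVP 13.3 kcal/mol: a move by +4.0 kcal/mol. Its class, 304 steps computed alike, has a median of +3.1 kcal/mol for that change, with eight of ten from +1.9 kcal/mol to +4.6 kcal/mol: this step lies inside that span. The barrier at B3LYP-D3(BJ)/def2-SVP with the class's median added came within 1.5 kcal/mol of the barrier at ωB97M-V/def2-TZVP in eight of ten or more of these steps: allow for as much on a next step of the class. For this step the sum is 12.4 kcal/mol and the barrier at ωB97M-V/def2-TZVP 13.3 kcal/mol: 0.9 kcal/mol apart, within the allowance; with nothing added the two barriers lie 4.0 kcal/mol apart; this step is one of the 304 steps counted.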